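In `Cc1cc(C(=O)C(F)(F)F)c[n:3]c1.C[C:5](=[O:4])[O:8][OH:7]>>Cc1cc(C(=O)C(F)(F)F)c[n+:3]([O-:7])c1.C[C:5]([OH:4])=[O:8]`, two molecules stand on the left. In `Cc1c[n:3]cc(C(=O)C(F)(F)F)c1`, N3 is a ring nitrogen that bears no substituent. A ring carbon with one hydrogen flanks it on each side, and the methyl group and the trifluoroacetyl group sit on the ring carbons next along, one on each side. In `C[C:5](=[O:4])[O:8][OH:7]`, O7 carries H7 and is bonded to O8, and O8 sits on C5, which also bears the doubly bonded O4 and a methyl group. The right-hand side shows what must change: N3-O7 and H7-O4 form, while O7-H7 and O7-O8 break. C5-O4 drops to a single bond, and O8-C5 rises to a double bond. As drawn, `Cc1cc(C(=O)C(F)(F)F)c[n+:3]([O-:7])c1` has a positive charge on its nitrogen and a negative charge on its new oxygen, and `C[C:5](=[O:8])[OH:4]` holds the former H7 on O4.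

The step drawn here, read from left to right, is an oxidation of a pyridine at nitrogen to its N-oxide by a peracid.

The saddle point and the minima on both sides were optimised at B3LYP-D3(BJ)/def2-SVP, and every other level in this account is a single point on those structures. How high is the saddle point, and how far does its barrier differ from one level to another? What does the reaction energy come to at each level?

What follows is electronic energy at B3LYP-D3(BJ)/def2-SVP in the gas phase, with each barrier counted from the separated molecules, wherever nothing else is named. The calculation assigns the step a 15.0 kcal/mol barrier in electronic energy above the separated molecules at B3LYP-D3(BJ)/def2-SVP in the gas phase, and with it a -24.0 kcal/mol reaction energy in electronic energy between the separate, relaxed molecules of the two sides at B3LYP-D3(BJ)/def2-SVP in the gas phase.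

A first single point brings a 17.9 kcal/mol barrier in electronic energy above the separated molecules at B3LYP/def2-SVP//B3LYP-D3(BJ)/def2-SVP in the gas phase and a -23.6 kcal/mol reaction energy in electronic energy between the separate, relaxed molecules of the two sides at B3LYP/def2-SVP//B3LYP-D3(BJ)/def2-SVP in the gas phase. From B3LYP-D3(BJ)/def2-SVP to B3LYP/def2-SVP//B3LYP-D3(BJ)/def2-SVP the barrier, counted from the separated molecules, rises by 2.9 kcal/mol; both barriers are in electronic energy in the gas phase.

A second single point yields a 23.4 kcal/mol barrier in electronic energy above the separated molecules at ωB97X-D/def2-SVP//B3LYP-D3(BJ)/def2-SVP in the gas phase and a -24.1 kcal/mol reaction energy in electronic energy between the separate, relaxed molecules of the two sides at ωB97X-D/def2-SVP//B3LYP-D3(BJ)/def2-SVP in the gas phase. From B3LYP-D3(BJ)/def2-SVP to ωB97X-D/def2-SVP//B3LYP-D3(BJ)/def2-SVP the barrier, counted from the separated molecules, rises by 8.4 kcal/mol; both barriers are in electronic energy in the gas phase.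

Then come two levels that share one functional name and differ in basis set. The first of them assigns a 27.9 kcal/mol barrier in electronic energy above the separated molecules at M06-2X/6-31G(d)//B3LYP-D3(BJ)/def2-SVP in the gas phase and a -19.8 kcal/mol reaction energy in electronic energy between the separate, relaxed molecules of the two sides at M06-2X/6-31G(d)//B3LYP-D3(BJ)/def2-SVP in the gas phase. From B3LYP-D3(BJ)/def2-SVP to M06-2X/6-31G(d)//B3LYP-D3(BJ)/def2-SVP the barrier, counted from the separated molecules, rises by 12.9 kcal/mol; both barriers are in electronic energy in the gas phase. The second of them assigns a 29.1 kcal/mol barrier in electronic energy above the separated molecules at M06-2X/def2-TZVP//B3LYP-D3(BJ)/def2-SVP in the gas phase and a -21.8 kcal/mol reaction energy in electronic energy between the separate, relaxed molecules of the two sides at M06-2X/def2-TZVP//B3LYP-D3(BJ)/def2-SVP in the gas phase. From B3LYP-D3(BJ)/def2-SVP to M06-2X/def2-TZVP//B3LYP-D3(BJ)/def2-SVP the barrier, counted from the separated molecules, rises by 14.1 kcal/mol; both barriers are in electronic energy in the gas phase.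

The remaining level supplies a 20.4 kcal/mol barrier in electronic energy above the separated molecules at PBE0-D3(BJ)/def2-TZVP//B3LYP-D3(BJ)/def2-SVP in the gas phase and a -24.4 kcal/mol reaction energy in electronic energy between the separate, relaxed molecules of the two sides at PBE0-D3(BJ)/def2-TZVP//B3LYP-D3(BJ)/def2-SVP in the gas phase. From B3LYP-D3(BJ)/def2-SVP to PBE0-D3(BJ)/def2-TZVP//B3LYP-D3(BJ)/def2-SVP the barrier, counted from the separated molecules, rises by 5.4 kcal/mol; both barriers are in electronic energy in the gas phase.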